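How far have the bonds of this step come at its saddle point, and where does that place the step among others of its class?

The ring of atoms in which the bonds change is read from the reaction as drawn: `C[Si](C)(C)[N:1]=[N+:5]=[N-:2].CN(C)[CH:4]=[CH2:7]>>CN(C)[C@H:4]1[N:2]=[N:5][N:1]([Si](C)(C)C)[CH2:7]1`. The step drawn here, read from left to right, is a 1,3-dipolar cycloaddition of an azide to an alkene.

At the saddle point the reacting atoms form a ring of five atoms, which runs N1, N5, N2, C4, C7 and back to N1. Three of these atoms come from the azide `C[Si](C)(C)[N:1]=[N+:5]=[N-:2]`, trimethylsilyl azide, and two come from the alkene `[CH2:7]=[CH:4]N(C)C`. In the azide the chain N1, N5, N2 is unbranched. N1 carries the trimethylsilyl group through its bond to silicon, N5 in the middle carries the formal positive charge, and N2 at the free end carries the formal negative charge and no substituent. In the alkene, C4 and C7 are the two carbons of the double bond. C4 carries the dimethylamino group and one hydrogen, and C7 is a methylene end with two hydrogens.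

Two bonds form, both between the two molecules. N1-C7 is a new bond, which joins the silylated nitrogen to the methylene end. N2-C4 is the other new bond, which joins the free end of the azide to the carbon that bears the dimethylamino group. C7-C4 drops to a single bond, and N1-N5 drops to a single bond. N5-N2 is drawn as a double bond in both the azide and the product.

The product `CN(C)[C@@H:4]1[CH2:7][N:1]([Si](C)(C)C)[N:5]=[N:2]1` is a triazoline, drawn with one ring of five atoms and with no formal charges. In that ring N1 is bonded to silicon, N5 and C7. C7 stands between N1 and C4 as the ring methylene. C4 stands between N2 and C7, still bears the dimethylamino group and one hydrogen, and is drawn as a stereocentre. The two bonds to follow along the path from the saddle point to both ends are N1-C7 and N2-C4.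

How far a bond has come means the share that it has made of its change in Wiberg bond order between the path's two ends; energies are electronic, at B3LYP-D3(BJ)/def2-SVP, in the gas phase, counted from the complex of the two partners. 27.0 kcal/mol is the barrier, -10.6 kcal/mol the reaction energy. The saddle point has N1-C7 at 2.03 Å (bond order 0.42) and N2-C4 at 2.20 Å (bond order 0.34). 39%: so far, on the mean, the two forming bonds have come at the saddle point; over 434 steps of the class, computed alike, the median is 35%, and the middle eight tenths run from 26% to 39%: this step lies at the upper edge of that span, within a point of its end. Halved at the median of their reaction energies, -21.0 kcal/mol, these steps show a median of 34% at the saddle points of the more downhill half and of 37% in the other half: in this class the bonds have come less far at the saddle points of the more downhill steps; this step is of the less downhill half. Beside two other classes computed alike, from the most downhill on, each with its median reaction energy and the median of how far the bonds have come at its saddle points: a diimide reduction of an alkene, 222 steps: -71.4 kcal/mol, 21%; this step's class, 434 steps: -21.0 kcal/mol, 35%; a [2+2] cycloreversion of a beta-lactam to an alkene and an isocyanate, 34 steps: +13.8 kcal/mol, 66%. On a next step of this step's class allow for 9 points to either side of the class's median: eight of ten or more of its steps lie within that; less far the more downhill that next step is.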